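Four carbon atoms carry labels in the reaction `O=[C:1]=[CH:4]Cl.CCO[CH:2]=[CH2:3]>>CCO[C@@H:2]1[C:1](=O)[C@@H:4](Cl)[CH2:3]1`. In the chloroketene `O=[C:1]=[CH:4]Cl`, C1 is the central carbon: it holds the oxygen by a double bond, is doubly bonded to C4 as well, and carries no hydrogen. C4 carries a chlorine atom and one hydrogen. In the vinyl ether `[CH2:3]=[CH:2]OCC`, C2 carries the ethoxy group through its oxygen, along with one hydrogen, and C3 is the methylene end, with two hydrogens. Each partner therefore brings one carbon-carbon double bond to the step: C4-C1 in the chloroketene and C2-C3 in the vinyl ether. The product `CCO[C@H:2]1[CH2:3][C@H:4](Cl)[C:1]1=O` is a cyclobutanone, a four-membered carbocycle with the carbonyl group in the ring. Read atom by atom, that ring runs C2, C1, C4, C3 and back to C2. The carbonyl carbon thus stands between the ethoxy-bearing carbon and the chlorine-bearing carbon, and the methylene carbon links the same two from the other side. C1-C2 forms between the carbonyl carbon and the ethoxy-bearing carbon, and C4-C3 forms between the chlorine-bearing carbon and the methylene end. Two bonds form in this step, and no bond breaks. C4-C1 drops to a single bond, and C2-C3 drops to a single bond, while C1 keeps its double bond to oxygen. C2 and C4 are stereocentres in the product, each with four different groups. The step runs through a single saddle point, and its height is the next question. Each number in a solvent rests on single points at the gas-phase geometries, in electronic energy at B3LYP-D3(BJ)/def2-SVP, and is set against the gas phase; the barrier is counted from the complex of the two partners; up to 0.5 kcal/mol counts as about the same. The calculation finds for this step a barrier of 21.4 kcal/mol in the gas phase. The conductor-like model lowers the barrier by 3.8 kcal/mol in acetonitrile and lowers it by 2.0 kcal/mol in toluene. SMD lowers the barrier by 4.4 kcal/mol in acetonitrile and lowers it by 2.5 kcal/mol in toluene. The two continuum models part most for acetonitrile: SMD gives a barrier 0.6 kcal/mol lower than the conductor-like model. Charges are IAO charges. The labelled atoms are C1, the carbonyl carbon of the chloroketene; C4, the carbon bearing chlorine; C2, the carbon bearing the ethoxy group; and C3, the methylene end; at them C1-C2 and C4-C3 form, and C4-C1 and C2-C3 each drop to a single bond. Signs aside, the labelled atoms bear 0.40 e less charge at the transition state than at the reactant end of the path. In every 100 steps computed alike whose labelled atoms bear over 0.10 e less charge, signs aside, at the transition state, acetonitrile in the conductor-like model lowers the barrier in 31, raises it in 31 and leaves it about the same in 38: this step belongs to the 31 with the lower barrier; in SMD acetonitrile lowers this step's barrier.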